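`C[C:6](=[O:3])/[C:5](N)=[CH:9]/O`

Question: what does an amino group on C5, in place of hydrogen, do to the barrier of the ring closure that joins O3 to C9?

Both reactants carry the same chain of reacting atoms: O3 is doubly bonded to C6, C6 is joined to C5, and C5 is doubly bonded to C9. C6 bears a methyl group and C9 a hydroxyl group in both. The amino member is `CC(=O)/C(N)=C/O`, the hydrogen member `CC(=O)/C=C/O`. The closure reads `C[C:6](=[O:3])/[C:5](N)=[CH:9]/O>>C[C:6]1=[C:5](N)[CH:9](O)[O:3]1` for the amino member. C9-O3 forms, C5-C9 drops to a single bond, C6-C5 rises to a double bond, and C6-O3 drops to a single bond. The product holds a ring of four atoms. The varied group sits on C5, an atom that takes no new bond itself and stands next to C9, where the new bond arrives.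

From the structures, the forecaster reasoned that nitrogen would feed electrons into the chain. It thought that the reactant would profit little from this, since the conjugation from the hydroxyl end to the carbonyl group should pass the nitrogen by. The forecaster pictured C5 turning partly positive on the way to the ring, and it reasoned that the amino group would relieve this. The product should also be steadied by nitrogen next to the new double bond, and the forecaster thought that this help would reach the transition state. It therefore expected the amino member to have the lower barrier by a clear margin.

A convention for what comes next: unless something else is named, an energy here is an electronic energy at ωB97M-V/def2-TZVP on geometries from B3LYP-D3(BJ)/def2-SVP in the gas phase, and a barrier is counted from the minimum at the reactant end of the path. On the order of the two members, the blind forecast that the amino member would have the lower barrier does not hold: the barrier in electronic energy above the minimum at the reactant end of the path at ωB97M-V/def2-TZVP//B3LYP-D3(BJ)/def2-SVP in the gas phase for the hydrogen member, 38.2 kcal/mol, is lower than that for the amino member, 42.3 kcal/mol. As for the size of the gap: the blind forecast of 3.0 kcal/mol for the gap by which the amino member would lie below the other, both barriers taken in electronic energy above the minimum at the reactant end of the path at ωB97M-V/def2-TZVP//B3LYP-D3(BJ)/def2-SVP in the gas phase, came out 7.1 kcal/mol too large. Going from one member to the other, the barrier in electronic energy above the minimum at the reactant end of the path at ωB97M-V/def2-TZVP//B3LYP-D3(BJ)/def2-SVP in the gas phase of the amino member lies 4.1 kcal/mol above that of the hydrogen member.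

Now the two transition states, where the reacting atoms form a ring of four atoms. A note on terms: by bond order is meant the Wiberg bond order in the IAO basis, at B3LYP-D3(BJ)/def2-SVP. The bond to ask about is C9-O3, the one next to the varied position. In the calculation, the share of its change in bond order that C9-O3 has made at the transition state of the hydrogen member, 49%, and that at the transition state of the amino member, 51%, are about the same. On its place along the path, the transition state is central in both members. The remaining question is where each step ends. The reaction energy in electronic energy between the minima at the two ends of the path at ωB97M-V/def2-TZVP//B3LYP-D3(BJ)/def2-SVP in the gas phase for the hydrogen member, 23.5 kcal/mol, is lower than that for the amino member, 28.2 kcal/mol. At this level, the forecaster's guess that nitrogen would steady the product more than the reactant does not hold.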